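The 3-pyridyl member: `C[C@@H:2]1[C:5](=O)[CH:7]=[C:1]1c1cccnc1>>C/[CH:2]=[C:1](\c1cccnc1)[CH:7]=[C:5]=O`

The cyclopentyl member: `C[C@@H:2]1[C:5](=O)[CH:7]=[C:1]1C1CCCC1>>C/[CH:2]=[C:1](\C1CCCC1)[CH:7]=[C:5]=O`

The two reactions shown share their class: either one, taken from left to right as drawn, is an electrocyclic ring opening of a cyclobutenone to a vinylketene.

One thing separates the two left-hand sides: the group on C1, a 3-pyridyl group in the 3-pyridyl member and a cyclopentyl group in the cyclopentyl member. Each left-hand side is a cyclobutenone: a ring of four carbons with a ketone, one ring double bond and a methyl group. By label, C5 is the carbonyl carbon, C2 carries the methyl group and one hydrogen, C7 carries one hydrogen, and C1 carries the varied group, with C1 and C7 joined by the ring double bond. Each right-hand side is an open chain, a vinylketene, running from the methyl group through C2, C1 and C7 to C5 and its oxygen. In both members C5-C2 breaks and the ring is gone. C1-C2 rises to a double bond, C5-C7 rises to a double bond, and C7-C1 drops to a single bond. C2 is a stereocentre on the left-hand side and an alkene carbon on the right-hand side. On both sides the varied group sits directly on C1, an atom whose bonds change, and next to C2 and C7. The 3-pyridyl group joins through a ring carbon, with the ring nitrogen one atom away from that carbon. The cyclopentyl group joins through a carbon of a saturated ring of five carbons.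

Reaction energies are ranked with their signs, the more negative being the lower, and not ranked at 1.0 kcal/mol or less apart; the four reaction energies are electronic energies, computed for the gas phase; reactants and products keep the structures optimised at B3LYP-D3(BJ)/def2-SVP, at whichever level their energy is computed; both reaction energies are defined alike: the difference between the reactant and the product, each at its lowest located minimum, with the left-hand side subtracted. The reaction energies at B3LYP/def2-SVP are 1.3 kcal/mol (the 3-pyridyl member) and 0.1 kcal/mol (the cyclopentyl member), so that the cyclopentyl member lies 1.2 kcal/mol lower. For the reaction energy at B3LYP-D3(BJ)/def2-SVP the calculation returns 0.2 kcal/mol for the 3-pyridyl member and -0.9 kcal/mol for the cyclopentyl member; the difference comes to 1.1 kcal/mol, and the lower value belongs to the cyclopentyl member. The cyclopentyl member's reaction energy less the 3-pyridyl member's equals the energy of an exchange on paper, in which the cyclopentyl member's reaction runs forwards and the 3-pyridyl member's backwards. The 3-pyridyl member's reaction energy shifts by -1.1 kcal/mol between B3LYP/def2-SVP and B3LYP-D3(BJ)/def2-SVP; the cyclopentyl member's shifts by -1.0 kcal/mol; the difference reads -1.2 kcal/mol at B3LYP/def2-SVP and -1.1 kcal/mol at B3LYP-D3(BJ)/def2-SVP and so changes by 0.1 kcal/mol. For 350 pairs from 307 reactions of the class, this change of level shifts a reaction energy by 0.6 kcal/mol and the difference within a pair by 0.4 kcal/mol, median sizes; in eight pairs out of ten the difference changes by at most 0.8 kcal/mol; ranking is possible at B3LYP/def2-SVP for 253 pairs: at B3LYP-D3(BJ)/def2-SVP the ranking comes out the same in 238, opposite in none, too close to call in 15; this pair was itself counted. Looking ahead to the next pair of this class, carry the difference at B3LYP/def2-SVP over unchanged; eight times out of ten the difference at B3LYP-D3(BJ)/def2-SVP lies within 0.8 kcal/mol of that; in 238 of the 253 ranked pairs the lower member stays the same; the 0.4 kcal/mol of a difference compares with 0.6 kcal/mol for a reaction energy on its own: larger, though not double; agreement between the two settings is counted; the accuracy of either level is a separate matter. The rule, applied to this pair, misses by 0.1 kcal/mol, within the 0.8 kcal/mol allowed; the cyclopentyl member stays the lower member, at B3LYP/def2-SVP and at B3LYP-D3(BJ)/def2-SVP.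

How often such an estimate holds was counted on some computed cases of the class; for further cases it may hold less often.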